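`CC[C:7](=[O:9])/[CH:8]=[C:1](/C)[O:4][C:5](=O)c1cccc(F)c1`

O9-C5 has to form and O4-C5 has to break, so the acyl carbon C5 leaves O4 and ends up on O9. The chain between the two oxygens changes with it: C7-C8 rises to a double bond, C1-O4 rises to a double bond, O9-C7 drops to a single bond, and C8-C1 drops to a single bond.

The reactant, with its labels: `CC[C:7](=[O:9])/[CH:8]=[C:1](/C)[O:4][C:5](=O)c1cccc(F)c1`. Walking along it, C7 is a ketone carbon, with O9 as its carbonyl oxygen and an ethyl group as its other substituent. C8 carries one hydrogen and links C7 to C1. C1 is an alkene carbon bearing a methyl group and O4. O4 is the ester oxygen, and C5 is the ester's carbonyl carbon. C5 has its own carbonyl oxygen, which carries no label, and a benzene ring with a fluorine meta to the point where C5 is attached. So the reactant has a ketone at one end of the three-carbon backbone and an ester oxygen at the other.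

The product is `CC/[C:7](=[CH:8]/[C:1](C)=[O:4])[O:9][C:5](=O)c1cccc(F)c1`. Here C1 is the ketone carbon, O4 is its carbonyl oxygen, and the methyl group is still on C1. C7 is the alkene carbon; it keeps the ethyl group and carries O9, which is now the ester oxygen. C8 still has its hydrogen and still sits between C7 and C1. The unlabelled carbonyl oxygen and the fluorinated ring stay on C5 and travel with it to O9. The product is again a ketone and an ester on one backbone, with the roles of the two ends swapped: the ester oxygen now sits at the ethyl end, the ketone at the methyl end.

A card of this reaction's class is counted over 35 reactions that we have computed ourselves, each with a path that joins its two ends; each is, as drawn, a 1,5-shift of an acyl group between the two oxygens of an enol ester of a 1,3-dicarbonyl compound; all of them start from an enol formate, acetate or other ester formed at the acetyl group of a 1,3-diketone, or an enol acetate formed at the formyl group of a 3-oxoaldehyde, and have 14 to 23 non-hydrogen atoms in all; the card was counted without this reaction, of which the same holds. A barrier counts from the minimum at the reactant end of the path; all energies are electronic, at ωB97M-V/def2-TZVP//B3LYP-D3(BJ)/def2-SVP in the gas phase. From 12.4 kcal/mol to 16.6 kcal/mol run the middle eight tenths of the card's barriers; their median, 14.5 kcal/mol, is what the card estimates for this reaction. How far such an estimate carries, the members show: left out in turn and given the median of the others, they are missed by 1.1 kcal/mol on the mean; for 77% of them the estimate lies within two kcal/mol. Calculated, this reaction's barrier is 15.9 kcal/mol. That lies inside the span of the card's middle eight tenths. The estimate is 1.4 kcal/mol too low; this miss is about as large as the card's mean error, 1.1 kcal/mol. At the saddle point, O9-C5 measures 1.67 Å to 1.78 Å in eight of ten of the card's reactions; the estimate, their median, is 1.75 Å, the calculated length 1.71 Å, 0.04 Å apart; O4-C5 measures 1.68 Å to 1.80 Å in eight of ten of the card's reactions; the estimate, their median, is 1.76 Å, the calculated length 1.71 Å, 0.05 Å apart. By how far its bonds have changed, this is a central transition state.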